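Bonds to make and break in `n1(C[C@@H]2c3ccccc3CC[N:4]2Cc2c(cc(F)cc2)F)cncc1.[Br:6][CH2:8]C=C>>C=C[CH2:8][N@+:4]1(Cc2ccc(F)cc2F)CCc2ccccc2[C@H]1Cn1ccnc1.[Br-:6]`: N4-C8 forms, C8-Br6 breaks. In kind, the step is an SN2 attack on an alkyl halide by a tertiary amine. Now, what sits on the reacting atoms? N4 is the ring nitrogen of a six-membered ring fused to a benzene ring, and it carries three carbons: two ring carbons and the methylene of the difluorobenzyl group. One of those ring carbons is a stereocentre and bears a methylene linked to an imidazole ring through nitrogen. C8 is a methylene carbon bonded to Br6 and to the vinyl group. In the product N4 has four carbons on it and a formal positive charge, and Br6 is a bromide anion.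

Open questions for the saddle point: how long are N4-C8 and C8-Br6 there? How much bond order does each carry? Which partner gives up charge? And how high is the barrier?

For comparison, the reactant has C8-Br6 measuring 1.96 Å at the reactant end. The optimised transition state has lengths of 1.96 Å for N4-C8 and 2.61 Å for C8-Br6 at the saddle. On the product side I note an N4-C8 length of 1.52 Å at the product end.

Before the bond orders, a definition: GFN2-xTB supplied charges and Wiberg bond orders. On those terms the saddle point carries an N4-C8 bond order of 0.38 at the transition state and a C8-Br6 bond order of 0.41.

Next, which partner gives electrons? The substrate has given up charge at the transition state, and the allyl bromide has taken up charge at the transition state.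

Last, the height. Behind structures and energies stands a neural network potential named OrbMol v2. Convention for these notes: the scale is gas-phase electronic energy, from the complex of the two partners, if nothing else is said. For this step the computation gives a barrier of 32.1 kcal/mol. The path started from a single initial conformer. The potential imitates ωB97M-V with def2-TZVPD.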